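`COC(=O)[C:7](C(C)=O)=[N+:3]=[N-:5].c1cc([C:1]#[CH:6])co1`

The ring in which the bonds change has five atoms at the transition state, C7, N3, N5, C6 and C1, and these atoms carry the same labels in the reaction as drawn: `COC(=O)[C:7](C(C)=O)=[N+:3]=[N-:5].c1cc([C:1]#[CH:6])co1>>COC(=O)[C@@:7]1(C(C)=O)[N:3]=[N:5][CH:6]=[C:1]1c1ccoc1`. The step drawn here, read from left to right, is a 1,3-dipolar cycloaddition of a diazo compound to an alkyne. C7 is the diazo carbon and carries the ester group and the acetyl group; N3 stands on it, and N5 is the terminal nitrogen. C1 bears the furan ring, and C6 is the terminal alkyne carbon with its hydrogen. Two bonds form, C7-C1 and N5-C6, and these close the ring. C7-N3 drops to a single bond, and C1-C6 is drawn as a double bond in the product. The saddle point between these structures is one point on the energy surface, yet its height can be quoted in several ways. How high is it in each kind of energy? And from where is it counted?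

The level is ωB97M-V/def2-TZVP//B3LYP-D3(BJ)/def2-SVP in the gas phase, the energies are given in electronic energy and a barrier is counted from the separated molecules, unless something else is named. The calculation finds a 26.7 kcal/mol barrier in electronic energy above the separated molecules at ωB97M-V/def2-TZVP//B3LYP-D3(BJ)/def2-SVP in the gas phase for this saddle point. Zero-point energy comes next, with a 27.3 kcal/mol barrier in electronic energy with zero-point energy above the separated molecules at ωB97M-V/def2-TZVP//B3LYP-D3(BJ)/def2-SVP in the gas phase. Enthalpy then gives a 26.9 kcal/mol barrier in enthalpy above the separated molecules at ωB97M-V/def2-TZVP//B3LYP-D3(BJ)/def2-SVP in the gas phase. Free energy brings a 40.5 kcal/mol barrier in free energy (harmonic, 1 atm) above the separated molecules at ωB97M-V/def2-TZVP//B3LYP-D3(BJ)/def2-SVP in the gas phase. The treatment of low modes after Grimme gives each vibration an entropy between that of a harmonic oscillator and that of a free rotor, closer to the rotor the softer the vibration, while zero-point energy and enthalpy stay harmonic. Under that treatment the saddle point stands at a 41.5 kcal/mol barrier in free energy (low modes after Grimme, 1 atm) above the separated molecules at ωB97M-V/def2-TZVP//B3LYP-D3(BJ)/def2-SVP in the gas phase. The standard state remains: the harmonic treatment comes to a 38.6 kcal/mol barrier in free energy (harmonic, 1 M) above the separated molecules at ωB97M-V/def2-TZVP//B3LYP-D3(BJ)/def2-SVP in the gas phase, and the treatment after Grimme to a 39.6 kcal/mol barrier in free energy (low modes after Grimme, 1 M) above the separated molecules at ωB97M-V/def2-TZVP//B3LYP-D3(BJ)/def2-SVP in the gas phase.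

So far every count has begun at the separated molecules. The two molecules also form a complex, the minimum at the reactant end of the path. Counted from that complex, the saddle point has a 29.8 kcal/mol barrier in electronic energy above the complex of the two partners at ωB97M-V/def2-TZVP//B3LYP-D3(BJ)/def2-SVP in the gas phase. Free energy from the same zero gives a 32.1 kcal/mol barrier in free energy (harmonic, 1 atm) above the complex of the two partners at ωB97M-V/def2-TZVP//B3LYP-D3(BJ)/def2-SVP in the gas phase. Counted from the complex of the two partners the barrier in electronic energy at B3LYP-D3(BJ)/def2-SVP in the gas phase is 5.7 kcal/mol higher than counted from the separated molecules. The depth of the complex is no sharp number here: in a double-zeta basis close partners borrow each other's basis functions, and that lowers both the complex and the transition state by a few kcal/mol against the separated molecules.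

Where does the step lead? The path ends with a reaction energy that comes to -34.4 kcal/mol in electronic energy between the minima at the two ends of the path at B3LYP-D3(BJ)/def2-SVP in the gas phase. The same path has a reaction energy that comes to -36.7 kcal/mol in electronic energy between the minima at the two ends of the path at ωB97M-V/def2-TZVP//B3LYP-D3(BJ)/def2-SVP in the gas phase.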